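The bonds to be made and broken can be read straight off the drawn reaction, `COC[C:3](/[CH:5]=[CH:1]\[CH:7]=[CH2:6])=[C:9]=O>>COC[C:3]1=[CH:5][CH:1]=[CH:7][CH2:6][C:9]1=O`. One new bond has to be made: C9-C6, which joins the ketene carbon to the methylene end of the chain. No bond has to go completely; the rest is a reshuffling of double bonds. C9-C3 drops to a single bond, and so do C5-C1 and C7-C6. C3-C5 rises to a double bond, and C1-C7 rises to a double bond. The oxygen stays on C9, which ends up as a ring ketone carbon. The ring of the drawn product has six atoms: C3, C5, C1, C7, C6 and C9. The methoxymethyl group stays on C3, and none of its bonds change. As drawn, from left to right, this step is a six-electron ring closure of a dienylketene to a cyclohexa-2,4-dienone.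

For a synthetic chemist, the drawing goes this far: it tells you what changes and gives no height for the climb. The saddle point and the minima on both sides were optimised at B3LYP-D3(BJ)/def2-SVP, and M06-2X/def2-TZVP and ωB97X-D/def2-SVP are single points on those geometries. How high is the barrier to closing the ring at each of these levels? What does the whole step come to at each? And how far apart do the barrier figures lie?

What follows is electronic energy at B3LYP-D3(BJ)/def2-SVP in the gas phase wherever nothing else is named, with each barrier counted from the reactant at its lowest located minimum. For closing the ring, the calculation arrives at a 9.2 kcal/mol barrier in electronic energy above the reactant at its lowest located minimum at B3LYP-D3(BJ)/def2-SVP in the gas phase. The first single point delivers an 11.9 kcal/mol barrier in electronic energy above the reactant at its lowest located minimum at M06-2X/def2-TZVP//B3LYP-D3(BJ)/def2-SVP in the gas phase. The second single point yields an 11.0 kcal/mol barrier in electronic energy above the reactant at its lowest located minimum at ωB97X-D/def2-SVP//B3LYP-D3(BJ)/def2-SVP in the gas phase.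

Now the whole step, with the open chain on one side and the finished ring on the other. The optimised structures give a -29.2 kcal/mol reaction energy in electronic energy between the separate, relaxed molecules of the two sides at B3LYP-D3(BJ)/def2-SVP in the gas phase. The first single point delivers a -28.4 kcal/mol reaction energy in electronic energy between the separate, relaxed molecules of the two sides at M06-2X/def2-TZVP//B3LYP-D3(BJ)/def2-SVP in the gas phase. The second single point yields a -33.0 kcal/mol reaction energy in electronic energy between the separate, relaxed molecules of the two sides at ωB97X-D/def2-SVP//B3LYP-D3(BJ)/def2-SVP in the gas phase.

Back to the barrier, with each single point set against the level of the optimisation, in the same order. Going from B3LYP-D3(BJ)/def2-SVP to M06-2X/def2-TZVP//B3LYP-D3(BJ)/def2-SVP, in electronic energy in the gas phase, raises the barrier, counted from the reactant at its lowest located minimum, by 2.7 kcal/mol. For the second single point, going from B3LYP-D3(BJ)/def2-SVP to ωB97X-D/def2-SVP//B3LYP-D3(BJ)/def2-SVP, in electronic energy in the gas phase, raises the barrier, counted from the reactant at its lowest located minimum, by 1.7 kcal/mol.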